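The groups at the reacting atoms can be read straight from the drawing: `CC(=O)[C@:8]1([Se@@:3](C)=[O:9])CCCC[CH2:2]1>>CC(=O)[C:8]1=[CH:2]CCCC1.C[Se:3][OH:9]`. The step drawn here, read from left to right, is a selenoxide syn elimination. The reactant is a saturated carbocycle of six ring atoms, with C8 and C2 as neighbours in the ring and four further methylene carbons completing it. C8 carries no hydrogen: its four bonds go to the carbonyl carbon of an acetyl group, to Se3, to C2 and to a ring methylene carbon. The acetyl group stands outside the ring, and none of its bonds is among those that change. Se3 also stands outside the ring. It is bonded to C8 and to a methyl group, and it is drawn with a double bond to O9. C2 is a methylene carbon bearing H2 and a second hydrogen. No formal charge appears in the drawing. Reading along the bonds gives the connected sequence O9, Se3, C8, C2, H2, which places the oxygen and the hydrogen at its two ends. One molecule gives two. The H2-C2 bond breaks and the H2-O9 bond forms. The C8-Se3 bond breaks. The C2-C8 bond rises to a double bond, and Se3-O9 drops to a single bond. At the saddle point, C8, C2, H2, O9 and Se3 form a ring of five atoms. The carbocyclic product has a new double bond in its ring, with C8 bearing the acetyl group and C2 one hydrogen. The second product is a small molecule in which Se3 bears the methyl group and a hydroxyl group made of O9 and the former H2.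

Both barriers are electronic energies in the gas phase, counted from the reactant at its lowest located minimum, on geometries from B3LYP-D3(BJ)/def2-SVP. This step's barrier is 17.7 kcal/mol at B3LYP-D3(BJ)/def2-SVP and 20.6 kcal/mol at B3LYP-D3(BJ)/def2-TZVP: it moves by +2.9 kcal/mol. That move has a median of +2.6 kcal/mol in its class (62 steps computed alike) and runs from +1.8 kcal/mol to +3.2 kcal/mol in eight of ten: this step lies inside that span. A next step of this class computed alike: its barrier at B3LYP-D3(BJ)/def2-SVP plus the class's median, give or take 0.8 kcal/mol, is what to expect at B3LYP-D3(BJ)/def2-TZVP: it held in eight of ten or more of these steps. On this step itself 17.7 kcal/mol with the median added gives 20.3 kcal/mol, 0.3 kcal/mol from the 20.6 kcal/mol at B3LYP-D3(BJ)/def2-TZVP: within that allowance; taken as it is, the barrier at B3LYP-D3(BJ)/def2-SVP misses that at B3LYP-D3(BJ)/def2-TZVP by 2.9 kcal/mol; this step is one of the 62 steps counted. This step's barrier is better taken from ωB97M-V/def2-TZVP, which on the same geometries gives 28.4 kcal/mol.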